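The reaction as drawn is `c1(=O)cc(C2(C=CC(C=C2)=O)[OH:9])oc2c1c(OC)cc(c2)OC.Cn1c[n+:1](cc1)[C:8](C)=O.[O-:2]C(C)=O>>c12c(cc(oc1cc(OC)cc2OC)C1(C=CC(=O)C=C1)[O:9][C:8](=O)C)=O.C([OH:2])(C)=O.c1cn(C)c[n:1]1`. The left side holds three species. The substrate carries a hydroxyl group, O9-H9, on a carbon of a six-membered ring that also holds a ketone carbonyl group and two carbon-carbon double bonds. The same ring carbon is bonded to a fused two-ring system that carries two methoxy groups and a further carbonyl group. The alcohol is tertiary. The acetyl methylimidazolium is a five-membered ring cation with a methyl group on one ring nitrogen and an acetyl group on the other, N1; its carbonyl carbon is C8. The acetate carries a formal negative charge on O2. On the right, O9 is bonded to C8 in an acetate ester of the substrate, O2 bears the former H9 in acetic acid, and N1 stands in a neutral methylimidazole ring. Read from these structures, O9-C8 forms and H9-O2 forms, while C8-N1 breaks and O9-H9 breaks.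

The drawing shows an acyl transfer from an acyl imidazolium ion to an alcohol, with a carboxylate taking the proton.

The forecaster was given the drawings, the bonds that change, the method and what was asked, but no number. The forecaster reasoned that the acetyl methylimidazolium should be a very good acyl donor, with a weak C8-N1 bond and a leaving group that would depart as a neutral molecule. The forecaster thought a tetrahedral adduct an unlikely stop with so good a leaving group. It expected partial addition at the saddle point, with the C8-N1 bond loosened and stretched. The forecaster reasoned that the two neighbouring rings would reduce the nucleophilicity of O9. Acetate in the gas phase was expected to be a strong base but weaker than a tertiary alkoxide, so the proton should move only as O9 bonds to C8. The forecaster expected O9-H9 to be clearly stretched at the saddle point. The forecaster reasoned that loss of the attraction within the ion pair should push the barrier up, and that the strong electrophile and the favourable neutralisation of charge should hold it down.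

A neural network potential named OrbMol v2 gave the coordinates and energies. The potential was trained to match ωB97M-V with def2-TZVPD. A small network taught on like steps at the potential's target DFT level adjusted the electronic energies and left the geometries unchanged. Counting starts at the path's first minimum, with gas-phase electronic energy; in that minimum the molecules form a single complex.

This step has a barrier of 7.7 kcal/mol. The blind forecast of 12.0 kcal/mol for the barrier was 4.3 kcal/mol too high. Next comes a reaction energy of -17.4 kcal/mol, from the first minimum to the last, the products staying together as one complex. One arrangement and conformer of the partners was followed, and a lower one may exist.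

The geometry of the bonds remains. Bond orders are of Wiberg's kind, computed with GFN2-xTB. The new ester link has O9-C8 measuring 2.04 Å at the saddle and a bond order of 0.30 for O9-C8. The ester itself has an O9-C8 separation of 1.34 Å at the path's product end. The new link between the proton and the acetate oxygen has H9-O2 of length 1.05 Å in the transition state and a bond order of 0.66 for H9-O2. The acetic acid has an H9-O2 distance of 0.99 Å at the end of the path.

For the link between the acetyl carbon and the ring nitrogen, the computation yields C8-N1 at 1.45 Å in the path's first minimum and C8-N1 measuring 1.51 Å at the transition state. The guess of 1.70 Å for C8-N1 was 0.19 Å too long. The same link has a bond order of 0.84 for C8-N1.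

The hydroxyl bond of the substrate has a bond order of 0.18 for O9-H9. Its computed lengths are O9-H9 measuring 1.01 Å at the path's reactant end and O9-H9 measuring 1.49 Å at the transition state. The forecast of 1.25 Å for O9-H9 turned out 0.24 Å too short. Zero-point energy is left out of the electronic energies, and a hydrogen moves in this step. The drawing leaves out a hydrogen bond from the former H9 to a carbonyl oxygen (one bond from C8), present at the end. At the end of this path the imidazole has left the carbon; a shallow tetrahedral adduct on the way is not ruled out at the reference level.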